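`C/[CH:9]=[N:8]\[NH:6]/[C:2](C)=[CH:7]/O`

The forecaster reasoned that this would be the closure of a five-atom chain carrying six electrons. It pictured the lone pair on N6 and the two double bonds as one system whose ends should meet. We can follow that on the board. The open chain is `C/[CH:9]=[N:8]\[NH:6]/[C:2](C)=[CH:7]/O`, and the ring it is drawn to give is `C[C@@H:9]1[N:8]=[NH+:6][C-:2](C)[C@@H:7]1O`. The chain runs from C9 through N8, N6 and C2 to C7. C7 carries the hydroxyl group, while C9 and C2 each carry a methyl group. The one bond that has to be made is C7-C9, which forms and closes a five-membered ring. As drawn, the ring bears a negative formal charge on C2 and a positive one on N6.

The forecaster thought that C7 would be the nucleophilic end and C9 the electrophilic end. It reasoned that a product with separated charges should lie high above the neutral chain when nothing surrounds it to steady those charges. The forecaster argued that the chain would also give up its extended conjugation and would have to twist to bring its two ends into reach. From this the forecaster concluded that the climb should be demanding. It expected a transition state that would look like the ring, with the new bond already developed yet longer than a finished single bond.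

Now we let the calculation speak, and we begin with geometry. At the saddle point the reacting atoms form a ring of five atoms, and the optimised structure has C7-C9 measuring 2.09 Å at the transition state. On that distance, the forecast of 2.00 Å for C7-C9 is 0.09 Å shorter than the calculated value and counts as a hit. For scale, the closed ring shows C7-C9 measuring 1.57 Å at the product end of the path. The vibrational analysis gives a single imaginary frequency of 719i cm-1, and the path runs in one stage.

Next we ask how the electrons are spread at that point. A word on definitions: charges are IAO charges and bond orders are Wiberg bond orders in the IAO basis, at B3LYP-D3(BJ)/def2-SVP. Along the chain we find C7-C9 with a bond order of 0.45 at the transition state, then C2-C7 with a bond order of 1.17. On the nitrogen side the values are N6-C2 with a bond order of 1.50 and C9-N8 with a bond order of 1.38. For the two ends we set each charge beside its starting value. The hydroxyl-bearing end goes from a charge of -0.02 e on C7 at the reactant end of the path to a charge of -0.12 e on C7 at the transition state. The other end goes from a charge of -0.01 e on C9 at the reactant end of the path to a charge of 0.07 e on C9 at the transition state.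

How far along is the new bond? In the calculation, C7-C9 stands at 46% of its change in bond order. Where the saddle point sits on the path is then settled: the blind forecast that the transition state would be late does not hold: the transition state is central.

That leaves the energies, and we fix the convention before we write any on the board: what follows is electronic energy at ωB97M-V/def2-TZVP on geometries from B3LYP-D3(BJ)/def2-SVP in the gas phase wherever nothing else is named, with each barrier counted from the minimum at the reactant end of the path. Between open chain and ring the computed result is a reaction energy in electronic energy between the minima at the two ends of the path at ωB97M-V/def2-TZVP//B3LYP-D3(BJ)/def2-SVP in the gas phase that comes to 1.8 kcal/mol. At this level the ring lies closer in energy to the open chain than the forecaster expected. For the climb itself we obtain a barrier of 49.5 kcal/mol in electronic energy above the minimum at the reactant end of the path at ωB97M-V/def2-TZVP//B3LYP-D3(BJ)/def2-SVP in the gas phase. The blind forecast of 42.0 kcal/mol for the barrier in electronic energy above the minimum at the reactant end of the path at ωB97M-V/def2-TZVP//B3LYP-D3(BJ)/def2-SVP in the gas phase lies 7.5 kcal/mol under the calculated value.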